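At the reactant end of the path, before any bond has started to change, both molecules are still intact, and the reaction reads as drawn: `CC(=O)[N-:2][N+:3](C)=[CH2:8].C[Se][CH:7]=[CH2:6]>>C[Se][C@H:7]1[CH2:8][N:3](C)[N:2](C(C)=O)[CH2:6]1`. As drawn, from left to right, this step is a 1,3-dipolar cycloaddition of an azomethine imine to an alkene. The azomethine imine `CC(=O)[N-:2][N+:3](C)=[CH2:8]` holds its reacting part in a chain of three heavy atoms, N2, N3 and C8, with formal charges on the two neighbouring nitrogens: N2 carries the negative charge and N3 the positive one. C8 is a methylene end, joined to N3 by a double bond. N3 also carries a methyl group. N2 carries an acetyl group, whose carbonyl carbon is bonded directly to this negatively charged nitrogen. The alkene `C[Se][CH:7]=[CH2:6]` has two carbons, C6 and C7, joined by a double bond. C6 is a methylene end with no substituent. C7 bears one hydrogen and a selenium atom, and that selenium carries a methyl group.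

Four atoms take part in the new bonds: C8 and C6 are methylene carbons, N2 bears the acetyl group, and C7 bears the selenium group. N3, next to both N2 and C8, bears its methyl group. Two bonds form in the step. C8-C7 forms between the methylene end of the azomethine imine and the substituted carbon of the alkene. N2-C6 forms between the acetylated nitrogen and the methylene end of the alkene. C8-N3 drops to a single bond. C7-C6 drops to a single bond. No bond breaks as drawn, and the two nitrogens stay bonded to one another.

The product `C[Se][C@H:7]1[CH2:8][N:3](C)[N:2](C(C)=O)[CH2:6]1` holds one five-membered ring. Its ring runs from C7 through C8, N3, N2 and C6 back to C7. Neither nitrogen carries a formal charge there. N2 keeps the acetyl group and N3 keeps the methyl group. C8 and C6 are now ring methylene groups, each with two hydrogens. C7 keeps its hydrogen and its selenium group and is a stereocentre as drawn. The transition state on this path has the exo shape.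

Energies are electronic, at B3LYP-D3(BJ)/def2-SVP in the gas phase, counted from the complex of the two partners; how far a bond has come means the share made of its change in Wiberg bond order between the path's two ends. The barrier comes to 13.0 kcal/mol, the reaction energy to -36.8 kcal/mol. The saddle point has C8-C7 at 2.25 Å (bond order 0.35) and N2-C6 at 2.22 Å (bond order 0.31). There the two forming bonds have come 34% of their way on the mean; in its class, 120 steps computed alike, the median is 31% and eight of ten lie between 27% and 34%: this step lies at the upper edge of that span, within a point of its end. These steps split at their median reaction energy, -37.5 kcal/mol: the more downhill half has its saddle points at a median of 31%, the other half at 32%: within a point of each other: in this class the two halves do not part; this step is of the less downhill half. Three classes, computed alike and ordered by their median reaction energies, each with that median and, behind it, the median of how far the bonds have come at its saddle points: this step's class, 120 steps: -37.5 kcal/mol, 31%; a [2+2] cycloaddition of a ketene with an alkene to a cyclobutanone, 53 steps: -28.4 kcal/mol, 41%; a cheletropic loss of sulfur dioxide from a 3-sulfolene to a diene, 408 steps: +1.1 kcal/mol, 54%. On a next step of this step's class allow for 4 points to either side of the class's median: eight of ten or more of its steps lie within that. At the more reliable ωB97M-V/def2-TZVP the median reaction energy for the cheletropic loss of sulfur dioxide from a 3-sulfolene to a diene would be about +14 kcal/mol in place of +1.1 kcal/mol.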